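Which of the two carbon-nitrogen bonds in this step moves sooner along the path, the one that breaks or the one that forms, and how high is the barrier that the step has to cross? The reaction in question is `COC[C:6]1=[CH:4]CCC[C@H:9]1[N:2]=[N+:8]=[N-:1]>>COC[C:6]1=[CH:9]CCC[C@@H:4]1[N:1]=[N+:8]=[N-:2]`. As drawn, from left to right, this step is a [3,3]-sigmatropic shift of an allylic azide (Winstein rearrangement). The two sides of this step are mirror images of one molecule, which a drawing without stereo marks does not show: the step is degenerate.

Start from the drawing. The molecule is built on a six-membered carbon ring. In that ring, C9 carries the azide group through N2, and its neighbour C6 carries the methoxymethyl group and a double bond to C4. C4 and C9 each bear one hydrogen. The terminal nitrogen N1 has to reach C4, so N1-C4 forms, and N2-C9 breaks. Within the ring, C6-C4 drops to a single bond and C9-C6 rises to a double bond. Two things stay open from the drawing alone: does anything sit between the two ends of the path, and do the two carbon-nitrogen bonds move in step?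

The calculation settles the first of these: the path has a single stage. For the second, a word on terms: the charges are IAO charges and the bond orders are of Wiberg's kind, in the IAO basis, at B3LYP-D3(BJ)/def2-SVP. How long are the two bonds at the saddle point? The optimised structure, with a single imaginary frequency of 296i cm-1, has N1-C4 at 2.20 Å and N2-C9 at 2.17 Å at the transition state. Their bond orders are N1-C4 with a bond order of 0.30 and N2-C9 with a bond order of 0.32. The allyl frame carries C9-C6 with a bond order of 1.42 and C6-C4 with a bond order of 1.42, and the azide chain has N8-N1 with a bond order of 1.91 and N2-N8 with a bond order of 1.89.

How far has each carbon-nitrogen bond come? N1-C4 has covered 33% of the way to its product bond order, and N2-C9 has covered 66% of the way to its product bond order. Along the path N1-C4 lags behind N2-C9, with a synchronicity of 0.66 at the transition state. Where between the two ends does this structure lie? The saddle point is central, and the two forming and breaking bonds have made 49% of their change in bond order on average at the transition state.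

Which of N1 and C4 takes up charge on the way? For the nitrogen the calculation has N1 with a charge of -0.20 e at the reactant end of the path and N1 with a charge of -0.32 e at the transition state. For the carbon the pair is C4 with a charge of -0.14 e at the reactant end of the path and C4 with a charge of -0.03 e at the transition state.

Now the height of the barrier. Unless something else is named, an energy here is an electronic energy at ωB97M-V/def2-TZVP on geometries from B3LYP-D3(BJ)/def2-SVP in the gas phase, and a barrier is counted from the minimum at the reactant end of the path. The step has to cross a barrier in electronic energy above the minimum at the reactant end of the path at ωB97M-V/def2-TZVP//B3LYP-D3(BJ)/def2-SVP in the gas phase that comes to 26.0 kcal/mol. Where does it end? The step closes with a reaction energy in electronic energy between the minima at the two ends of the path at ωB97M-V/def2-TZVP//B3LYP-D3(BJ)/def2-SVP in the gas phase that comes to -1.4 kcal/mol.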